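`CC(C)(C)[N:1]=[N+:6]=[N-:4].C[C:7]#[C:3]Br>>CC(C)(C)[n:1]1[n:6][n:4][c:7](C)[c:3]1Br`

`O=[N+]([O-])c1cccc([N:1]=[N+:6]=[N-:4])c1.C[C:7]#[C:3]Br>>C[c:7]1[n:4][n:6][n:1](-c2cccc([N+](=O)[O-])c2)[c:3]1Br`

Read from left to right, both reactions drawn here are of one class: each is a 1,3-dipolar cycloaddition of an azide to an alkyne.

One swap separates the two drawings: the group on N1 is tert-butyl in the tert-butyl member and 3-nitrophenyl in the 3-nitrophenyl member. Everything else in the reactants is shared. The alkyne is the same molecule in both, a three-carbon chain with a methyl group on C7, a bromine on C3, and a triple bond joining C3 and C7. Each azide is a row of three nitrogens, N1, then N6, then N4, with a plus charge drawn on N6 and a minus charge on N4.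

Two bonds form in each member: N1-C3 and N4-C7. So the end nitrogen carrying the group goes to the bromine-bearing carbon, and the bare end nitrogen goes to the methyl-bearing carbon. Nothing breaks as drawn; the atoms of the azide row stay linked, and C3 stays joined to C7.

The swap sits directly on a reacting atom: N1 is one end of the new bond N1-C3. In the tert-butyl member, N1 holds a carbon carrying three methyl groups. In the 3-nitrophenyl member, N1 holds a benzene ring carbon, and the nitro group stands meta to that carbon, with three carbon atoms between it and N1.

The products are triazoles, each a ring of five atoms running N1, N6, N4, C7, C3 and back to N1. Bromine sits on C3, right beside the substituted N1, and methyl on C7. The charges drawn on N6 and N4 are gone.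

A barrier means, for both members, the height above the separated molecules; electronic energy and the gas phase hold for every barrier here; both levels are asked on one set of geometries, optimised at B3LYP-D3(BJ)/def2-SVP; at 1.0 kcal/mol or less a gap counts as too close to call.

At B3LYP-D3(BJ)/def2-SVP one finds a barrier of 16.3 kcal/mol for the tert-butyl member and of 15.3 kcal/mol for the 3-nitrophenyl member; the gap, 1.0 kcal/mol, is too close to call.

At B3LYP-D3(BJ)/def2-TZVP the calculation gives 20.0 kcal/mol for the tert-butyl member and 18.3 kcal/mol for the 3-nitrophenyl member, a gap of 1.7 kcal/mol with the 3-nitrophenyl member as the lower.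

From B3LYP-D3(BJ)/def2-SVP to B3LYP-D3(BJ)/def2-TZVP the tert-butyl member's barrier moves by +3.7 kcal/mol and the 3-nitrophenyl member's by +3.0 kcal/mol: the gap (the 3-nitrophenyl member's barrier less the tert-butyl member's) goes from -1.0 kcal/mol to -1.7 kcal/mol and so moves by 0.7 kcal/mol.

Over 420 counted pairs, made of 327 reactions of this class, by size, the median move is 3.9 kcal/mol for a barrier and 0.3 kcal/mol for a gap, and eight gaps of ten move by 0.7 kcal/mol or less; of the 226 pairs whose gap is called at B3LYP-D3(BJ)/def2-SVP, the order is kept at B3LYP-D3(BJ)/def2-TZVP by 183, turned round by 1 and too close to call for 42; the count holds this pair too.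

Turning to a further pair of the class, the estimate of the gap at B3LYP-D3(BJ)/def2-TZVP is the gap at B3LYP-D3(BJ)/def2-SVP, to within 0.7 kcal/mol in eight cases of ten; a single barrier is another matter: its median move, 3.9 kcal/mol, is at least twice the gap's, 0.3 kcal/mol; none of these numbers says how accurate either level is.

Here the gap moves by 0.7 kcal/mol and so lies within the 0.7 kcal/mol that eight of ten keep; at B3LYP-D3(BJ)/def2-SVP the two are too close to call; at B3LYP-D3(BJ)/def2-TZVP the 3-nitrophenyl member has the lower barrier.

How often such an estimate holds was counted on some computed cases of the class; for further cases it may hold less often.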